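Which of all these numbers is the barrier for this step?

Start with what is drawn: `CN(C)C(=O)C[C:2]1([Br:7])[N:5]=[N:4]1>>CN(C)C(=O)C[C:2][Br:7].[N:5]#[N:4]`. In the reactant, C2 carries Br7 and a methylene group that leads on to the dimethylamide group. The reactant holds a three-membered ring. C2 is its carbon, and N4 and N5 are its two nitrogens, joined to each other by a double bond. Bonds C2-N5 and C2-N4 break, and N4 and N5 leave as a molecule of their own, while C2 keeps Br7 and the methylene group.

As drawn, from left to right, this step is a loss of dinitrogen from a diazirine to a carbene.

How high is the climb to the saddle point? Which kind of energy is meant, and where does the count begin?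

We fix the setting, unless another is named: electronic energy, ωB97M-V/def2-TZVP//B3LYP-D3(BJ)/def2-SVP, the gas phase, with a barrier measured from the reactant at its lowest located minimum. In that setting the step has a barrier of 34.4 kcal/mol above the reactant at its lowest located minimum, in electronic energy at ωB97M-V/def2-TZVP//B3LYP-D3(BJ)/def2-SVP in the gas phase.

Now take the kinds of energy one at a time. With the zero-point term included, the step shows a barrier of 31.9 kcal/mol above the reactant at its lowest located minimum, in electronic energy with zero-point energy at ωB97M-V/def2-TZVP//B3LYP-D3(BJ)/def2-SVP in the gas phase. Enthalpy comes next, with a barrier of 32.3 kcal/mol above the reactant at its lowest located minimum, in enthalpy at ωB97M-V/def2-TZVP//B3LYP-D3(BJ)/def2-SVP in the gas phase.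

The free energy of activation is the free-energy difference between the saddle point and the reactant, the quantity that enters the rate of a step in transition-state theory. Here the calculation places the step at a barrier of 31.7 kcal/mol above the reactant at its lowest located minimum, in free energy (harmonic, 1 atm) at ωB97M-V/def2-TZVP//B3LYP-D3(BJ)/def2-SVP in the gas phase. Seen as a shift, at B3LYP-D3(BJ)/def2-SVP in the gas phase, free energy (harmonic, 1 atm) in place of electronic energy lowers the barrier, counted from the reactant at its lowest located minimum, by 2.7 kcal/mol.

The treatment of the low modes is the next choice, and it brings a barrier of 31.6 kcal/mol above the reactant at its lowest located minimum, in free energy (low modes after Grimme, 1 atm) at ωB97M-V/def2-TZVP//B3LYP-D3(BJ)/def2-SVP in the gas phase. The standard state is the last choice. For the harmonic treatment, the step then has a barrier of 31.7 kcal/mol above the reactant at its lowest located minimum, in free energy (harmonic, 1 M) at ωB97M-V/def2-TZVP//B3LYP-D3(BJ)/def2-SVP in the gas phase. With the low modes treated as before, the value is a barrier of 31.6 kcal/mol above the reactant at its lowest located minimum, in free energy (low modes after Grimme, 1 M) at ωB97M-V/def2-TZVP//B3LYP-D3(BJ)/def2-SVP in the gas phase.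

Where else can the count begin? The minimum at the reactant end of the path is a starting point of its own, and from it the step has a barrier of 34.4 kcal/mol above the minimum at the reactant end of the path, in electronic energy at ωB97M-V/def2-TZVP//B3LYP-D3(BJ)/def2-SVP in the gas phase.

Where does the step lead?

The calculation finds a 6.5 kcal/mol reaction energy between the minima at the two ends of the path, in electronic energy at ωB97M-V/def2-TZVP//B3LYP-D3(BJ)/def2-SVP in the gas phase.

The step also shows a 9.7 kcal/mol reaction energy between the minima at the two ends of the path, in electronic energy at B3LYP-D3(BJ)/def2-SVP in the gas phase.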